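I look at the drawn reaction: `C1(C)(CCC(C)(c2cc(c(Br)cc21)[C:4]([c:7]1ccc(C(O)=O)cc1)=[CH2:8])C)C.[C:1](F)(F)F>>CC1(c2c(cc(c(c2)Br)[C:4]([CH2:8][C:1](F)(F)F)[c:7]2ccc(cc2)C(O)=O)C(CC1)(C)C)C`. The forecaster thought that an electrophilic trifluoromethyl radical would match well with an electron-rich alkene. It reasoned that a doubly benzylic radical should be left at C4. The forecaster argued that a strong sigma bond would replace a pi bond, and that delocalization would help the new radical. So the step should release a great deal of energy. The forecaster expected the ring with the bromine to twist and offer limited conjugation. The ring with the carboxylic acid should stay closer to coplanar and should help the radical through C7. Neither ring should change the picture much. The forecaster concluded that such a driving force would give a small barrier and an early transition state. It reasoned that the two partners would first be weakly held together, below the isolated molecules, and that this would add to the barrier. The forecaster expected the barrier to stay small even so. With an early transition state, the forming C8-C1 bond should be long.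

The change drawn is an addition of a carbon radical to the methylene end of a vinyl arene.

I read the structures myself now. C8 is the methylene carbon, joined to C4 by the double bond. C4 carries two rings. One is bonded through C7 and bears the carboxylic acid. The other bears the bromine and is fused to a six-membered ring with four methyl groups. C1 carries three fluorines. The C8-C1 bond forms. C8-C4 becomes single. In the product, C4 bears the unpaired electron.

I need energies now: the measure is gas-phase electronic energy, from the partners' complex. Behind both geometries and energies stands OrbMol v2, a neural network potential.

The whole step comes next. The computation gives a reaction energy that comes to -45.9 kcal/mol between the two end minima.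

Then the climb. I get a barrier that comes to 1.7 kcal/mol. The blind forecast of 2.5 kcal/mol for the barrier was 0.8 kcal/mol too high. The barrier counts from one conformer and arrangement of the partners, and a lower one is not ruled out.

I turn to the bonds beside the new one. In the reactant I read a C8-C4 distance of 1.33 Å at the path's start and a C4-C7 distance of 1.49 Å at the path's start. The transition state carries C8-C4 of length 1.34 Å at the saddle point and a C4-C7 distance of 1.48 Å at the saddle point. On the product side I find C8-C4 measuring 1.50 Å at the product end of the path and a C4-C7 distance of 1.41 Å at the product end. That side also has C8-C1 at 1.52 Å at the product end.

One length remains. The transition state has C8-C1 at 2.54 Å at the saddle point. The guess of 2.42 Å for C8-C1 ended up 0.12 Å too short. The potential approximates ωB97M-V/def2-TZVPD.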